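I begin with what is drawn. The azide is `N#CC[N:6]=[N+:1]=[N-:7]`. N6 carries the cyanomethyl group, N1 is the central nitrogen, and N7 is the bare terminal nitrogen. The alkyne is `Fc1cc(F)cc(C[C:3]#[CH:5])c1`. C3 carries a methylene group, and that methylene holds a benzene ring with two fluorines. C5 is the terminal carbon and keeps its hydrogen. Each partner has one substituted end and one bare end.

The ring closes through N6 and N7, and each of them takes one alkyne carbon. Two bonds form on each path. I see exactly two pairings. The first pairing is `N#CC[N:6]=[N+:1]=[N-:7].Fc1cc(F)cc(C[C:3]#[CH:5])c1>>N#CC[n:6]1[n:1][n:7][cH:5][c:3]1Cc1cc(F)cc(F)c1`. Here N6-C3 and N7-C5 form, and I call this the substituted carbon at substituted nitrogen path. The second pairing is `N#CC[N:6]=[N+:1]=[N-:7].Fc1cc(F)cc(C[C:3]#[CH:5])c1>>N#CC[n:6]1[n:1][n:7][c:3](Cc2cc(F)cc(F)c2)[cH:5]1`. Here N6-C5 and N7-C3 form, and I call this the substituted carbon at terminal nitrogen path. Each product has a five-membered ring of three nitrogens and two carbons. In `N#CCn1nncc1Cc1cc(F)cc(F)c1` the two substituted ring atoms are neighbours. In `N#CCn1cc(Cc2cc(F)cc(F)c2)nn1` a ring carbon with its hydrogen stands between them.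

What might the structures alone say about the two barriers? The forecaster reasoned that the cyanomethyl group would make the azide somewhat electrophilic. It reasoned that the filled alkyne orbital would have its larger lobe on C5. The forecaster expected that this would favour the pairing of N7 with C5 and N6 with C3. The forecaster argued that the same pairing would put the two substituents side by side at a cost. The forecaster judged that both effects would be modest and would nearly cancel. The forecaster expected that the two barriers would be about the same, with a small residual gap.

The setting, unless another is named: electronic energy, ωB97M-V/def2-TZVP//B3LYP-D3(BJ)/def2-SVP, the gas phase, with a barrier measured from the separated molecules. The blind forecast that the two barriers would come out about the same does not hold: the barrier in electronic energy above the separated molecules at ωB97M-V/def2-TZVP//B3LYP-D3(BJ)/def2-SVP in the gas phase on the substituted carbon at terminal nitrogen path, 19.3 kcal/mol, is higher than that on the substituted carbon at substituted nitrogen path, 16.5 kcal/mol. As to the size of the gap, the blind forecast of 0.6 kcal/mol for the gap between the two barriers in electronic energy above the separated molecules at ωB97M-V/def2-TZVP//B3LYP-D3(BJ)/def2-SVP in the gas phase came out 2.2 kcal/mol too small.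

Now I follow each path to its saddle point. By bond order is meant the Wiberg bond order in the IAO basis, by charge the IAO charge, at B3LYP-D3(BJ)/def2-SVP. I take the pairing of N6 with C3 now. In the optimised structure, N7-C5 at the transition state of the substituted carbon at substituted nitrogen path, 2.09 Å, is shorter than N6-C3, 2.26 Å. I turn to the pairing of N6 with C5. There, N6-C5 at the transition state of the substituted carbon at terminal nitrogen path, 2.21 Å, and N7-C3, 2.19 Å, are about the same. N6-C5 and N7-C3 are about equally far along at the transition state of the substituted carbon at terminal nitrogen path. Where do the two saddle points stand along their paths? The transition state is early in both paths.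

Next I read the charges, one atom at a time. I start with the terminal nitrogen. The charge on N7 at the transition state of the substituted carbon at terminal nitrogen path, -0.14 e, and that at the transition state of the substituted carbon at substituted nitrogen path, -0.13 e, are about the same. I go on to the terminal carbon. There I find -0.22 e on C5 at the transition state of the substituted carbon at substituted nitrogen path and -0.19 e on C5 at the transition state of the substituted carbon at terminal nitrogen path. The substituted carbon comes next. The calculation has 0.01 e on C3 at the transition state of the substituted carbon at substituted nitrogen path and -0.03 e on C3 at the transition state of the substituted carbon at terminal nitrogen path.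

I look at the two products now. The reaction energy in electronic energy between the separate, relaxed molecules of the two sides at ωB97M-V/def2-TZVP//B3LYP-D3(BJ)/def2-SVP in the gas phase on the substituted carbon at terminal nitrogen path, -74.2 kcal/mol, is higher than that on the substituted carbon at substituted nitrogen path, -76.3 kcal/mol.

Back to the barriers, both counted from the same separated pair. The barrier in electronic energy above the separated molecules at ωB97M-V/def2-TZVP//B3LYP-D3(BJ)/def2-SVP in the gas phase of the substituted carbon at substituted nitrogen path lies 2.8 kcal/mol below that of the substituted carbon at terminal nitrogen path. The substituted carbon at substituted nitrogen path is favoured over the substituted carbon at terminal nitrogen path, of the paths computed. One last check uses the method behind the geometries. The barrier in electronic energy above the separated molecules at B3LYP-D3(BJ)/def2-SVP in the gas phase on the substituted carbon at substituted nitrogen path, 9.7 kcal/mol, is lower than that on the substituted carbon at terminal nitrogen path, 13.6 kcal/mol.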